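Problem. A formimidoyl carbon changes its nitrogen within one molecule: `[H]/N=[CH:1]/[N:6](C)/[C:2](N)=[N:3]/[H]>>[H]/N=[CH:1]/[NH:3]/[C:2](N)=[N:6]/C`. How high is the barrier, and what is the reaction energy? For the convention of the answer, the level is B3LYP-D3/TZVP in the gas phase and the energies are given in electronic energy, unless something else is named; a barrier is counted from the reactant as the data set optimised it on its own. The energies are the RGD1 data set's own, at B3LYP-D3/TZVP; the set assigned the saddle point to this reaction with a trained classifier and reports no path followed from it at a DFT level; bond orders and charges are ours, at B3LYP-D3(BJ)/def2-SVP on the data set's geometries.

Solution. Read the drawn structures side by side. In the reactant, C1 is bonded to N6, the nitrogen that carries the methyl group. N6 is also bonded to C2, and C2 holds an amino group and a double bond to N3, which bears one hydrogen. In the product, C1 is bonded to N3, while N6 keeps its methyl group and is drawn with the double bond to C2. So two bonds are exchanged: C1-N3 forms and N6-C1 breaks. Inside the amidine unit, N6-C2 rises to a double bond and C2-N3 drops to a single bond. The four reacting atoms C1, N6, C2 and N3 close a ring of four atoms at the transition state. The product side is one molecule, so nothing is split off.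

What does such a saddle point cost? The forecaster reasoned that the lone pair of N3 could reach an empty orbital on C1 while the old bond to N6 stretched. It thought that the amino group on C2 would steady the charge building on that carbon, and that the methyl group would help N6 to let go. The forecaster judged that a ring of four atoms with two weak partial bonds should still be costly. The calculation gives a barrier of 48.2 kcal/mol in electronic energy at B3LYP-D3/TZVP in the gas phase (above the reactant as the data set optimised it on its own). On the height of the climb, the blind forecast of 32.0 kcal/mol for the barrier in electronic energy at B3LYP-D3/TZVP in the gas phase (above the reactant as the data set optimised it on its own) came out 16.2 kcal/mol too low.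

How is the transition state built? The forecaster expected both partial bonds to be stretched to almost the same length. It thought that the forming bond would be the longer one, since the migrating carbon was thought to lean toward its origin. The calculation gives C1-N3 at 1.71 Å and N6-C1 at 1.67 Å at the transition state. For the new bond, the forecast of 1.95 Å for C1-N3 came out 0.24 Å too long. For the old bond, the forecast of 1.90 Å for N6-C1 came out 0.23 Å too long.

How much bonding does C1 hold at the saddle point? For the quantities used here, the charges are IAO charges and the bond orders are of Wiberg's kind, in the IAO basis, at B3LYP-D3(BJ)/def2-SVP on the data set's geometries. The calculation gives a C1-N3 bond order of 0.62 at the transition state and an N6-C1 bond order of 0.64. On how far each has come: C1-N3 stands at 55% of its change in bond order, and N6-C1 stands at 42% of its change in bond order. The amidine unit shows an N6-C2 bond order of 1.40 and a C2-N3 bond order of 1.28. On the position of this structure between the two sides, the saddle point is central.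

What remains is the balance between the two sides. Both hold the same kinds of groups: one formimidoyl carbon on a nitrogen of an amidine unit, one amino group, one methyl group. For this balance the calculation gives a reaction energy of 0.4 kcal/mol in electronic energy at B3LYP-D3/TZVP in the gas phase (between the molecules of the two sides, each as the data set optimised it on its own). For the back reaction it gives a reverse barrier of 47.8 kcal/mol in electronic energy at B3LYP-D3/TZVP in the gas phase (above the product as the data set optimised it on its own).

Answer: a barrier of 48.2 kcal/mol in electronic energy at B3LYP-D3/TZVP in the gas phase (above the reactant as the data set optimised it on its own); a reaction energy of 0.4 kcal/mol in electronic energy at B3LYP-D3/TZVP in the gas phase (between the molecules of the two sides, each as the data set optimised it on its own).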